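`O[CH:2]=[O:9].C[C:5](C)=[CH:8]N`

A ring of four reacting atoms, C2, C8, C5 and O9, stands at the saddle point of the reaction `O[CH:2]=[O:9].C[C:5](C)=[CH:8]N>>C[C:5]1(C)[O:9][C@H:2](O)[C@@H:8]1N`. A class here gathers steps in which the same bonds change; in this step a carbon-carbon bond forms, a carbon-oxygen bond forms, a carbon-carbon double bond becomes a single bond and a carbon-oxygen double bond becomes a single bond; its fellow members are steps that start from two molecules, from a public data set, recomputed here. For the class it counts which bonds change and which of them share an atom, nothing else in the molecules; no member has more than 10 non-hydrogen atoms. One molecule is formic acid: its carbon C2 carries one hydrogen and a hydroxyl group and is doubly bonded to the oxygen O9. The other molecule is an alkene with an amino group: C5 carries two methyl groups, C8 carries one hydrogen and the amino group, and a double bond joins C5 to C8. The new bond C8-C2 forms between the amino-bearing carbon and the carbon of the acid. The new bond C5-O9 forms between the dimethyl-substituted carbon and the doubly bonded oxygen of the acid. C5-C8 drops to a single bond, and C2-O9 drops to a single bond. The two molecules are then joined at both ends of each former double bond. The product is an oxetane, a saturated four-membered ring of one oxygen and three carbons, in which C2 bears a hydrogen and the hydroxyl group, C8 bears a hydrogen and the amino group, C5 bears the two methyl groups, and O9 is the ring oxygen; C2 and C8 are drawn as stereocentres. B3LYP-D3(BJ)/def2-SVP, gas phase, for energies, geometries and harmonic frequencies alike; in this class two molecules meet at the saddle point, and both barriers count from the separated molecules. At absolute zero the vibrations still hold energy, the zero-point energy; its change up to the saddle point corrects the electronic barrier. A correction of +0.5 kcal/mol leads from this step's barrier of 52.5 kcal/mol in electronic energy to 53.0 kcal/mol with zero-point energy. +1.0 kcal/mol is the median correction over 181 of the class's steps, and +0.1 kcal/mol to +2.0 kcal/mol holds four in five of them; the step told here lies inside that range. An estimate for a further step of the class: its electronic barrier and 1.0 kcal/mol on top, give or take 1.0 kcal/mol; at least four counted steps in five bear that out. 52.5 kcal/mol plus 1.0 kcal/mol makes 53.5 kcal/mol; computed: 53.0 kcal/mol; the gap, 0.5 kcal/mol, lies inside the margin.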